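Which groups sit on or next to the reacting atoms can be read off the drawing: `N#C[c:3]1[cH:6][cH:4]o[cH:8]1.C[C:2](c1ncco1)=[S:5]>>C[C@@:2]1(c2ncco2)[C@@H:8]2O[C@@H:4]([CH:6]=[C:3]2C#N)[S:5]1`. As drawn, from left to right, this step is a hetero-Diels-Alder reaction of a diene with a thiocarbonyl compound.

What is the diene? It is `N#C[c:3]1[cH:6][cH:4]o[cH:8]1`, a furan ring with a cyano group on C3. C8 and C4 are the two ring carbons bonded to the ring oxygen, and each carries a hydrogen. C8 has C3 as its carbon neighbour, so the cyano group stands next to this reacting atom. C4 has C6 as its carbon neighbour, and C6 carries a hydrogen.

What is the thiocarbonyl compound? It is `C[C:2](=[S:5])c1ncco1`. Its C2 is double-bonded to S5 and carries a methyl group and an oxazole ring, attached through the ring carbon that lies between the ring nitrogen and the ring oxygen.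

What is formed? The single product is `C[C@:2]1(c2ncco2)[S:5][C@@H:4]2[CH:6]=[C:3](C#N)[C@H:8]1O2`, a bridged bicycle: a six-membered ring of five carbons and one sulfur, spanned by an oxygen atom. It is drawn with a defined configuration at C2, C8 and C4.

Which bonds are new, and which are gone? Two bonds form: C8-C2 joins the carbon next to the cyano group to the carbon bearing the methyl group and the oxazole ring, and C4-S5 closes the ring through sulfur. No bond breaks as drawn. C2-S5 drops to a single bond. C8-C3 drops to a single bond, and C6-C4 drops to a single bond. C3-C6 rises to a double bond.

The comparison is of electronic energies in the gas phase; the two levels differ in how the energy is computed, not in the structures: the geometries are those of B3LYP-D3(BJ)/def2-SVP; a reaction energy is the difference between the separate, relaxed molecules of the two sides. This step's reaction energy reads 4.6 kcal/mol at B3LYP/def2-SVP and -5.9 kcal/mol at B3LYP-D3(BJ)/def2-SVP; the shift is -10.5 kcal/mol; the two levels give the reaction energy opposite signs. Among the 160 steps counted for this class, the median shift is -11.5 kcal/mol, with eight of ten between -14.2 kcal/mol and -7.9 kcal/mol; not among those counted, this step lies inside that span. With a further step of this class in hand, its reaction energy at B3LYP/def2-SVP less 11.5 kcal/mol stands for the one at B3LYP-D3(BJ)/def2-SVP, give or take 3.6 kcal/mol (how far that span reaches from its median); what the margin covers is the shift's spread among the counted steps, not the error of either level. For this step the rule yields 4.6 kcal/mol less 11.5 kcal/mol, that is -6.9 kcal/mol; the value computed at B3LYP-D3(BJ)/def2-SVP is -5.9 kcal/mol, 1.0 kcal/mol away, inside the margin; without the median shift the two values lie 10.5 kcal/mol apart.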